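`[H]/N=[C:2](/[C:9](O)=[O:5])[C:1](C)=O`

Bonds to make and break, that is where I start. C1-O5 forms. C2-C1 breaks. I write the whole step down as `[H]/N=[C:2](/[C:9](O)=[O:5])[C:1](C)=O>>C[C:1](=O)[O:5][C:9](O)=[C:2]=N` and read it atom by atom.

In the reactant `[H]/N=[C:2](/[C:9](O)=[O:5])[C:1](C)=O`, C2 is the imine carbon. It carries two groups. One is the acetyl group, attached through C1. The other is the carboxylic acid group, attached through C9, and O5 is the doubly bonded oxygen of that acid group.

In the product `C[C:1](=O)[O:5][C:9](O)=[C:2]=N`, the acetyl group has left C2 and is bound to O5. I am looking at an acyl shift from carbon to oxygen. The neighbours adjust in the drawing as well. C9-O5 drops to a single bond. C9-C2 rises to a double bond. C2 now holds two double bonds, one to C9 and one to nitrogen.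

I count the reacting atoms: C1, C2, C9, O5. At the saddle point they form a ring of four atoms.

The saddle point and the minima on both sides of it were optimised at B3LYP-D3(BJ)/def2-SVP in the gas phase. Every other level is a single point on those geometries.

I fix my convention before any energy: unless something else is named, an energy here is an electronic energy at B3LYP-D3(BJ)/def2-SVP in the gas phase, and a barrier is counted from the minimum at the reactant end of the path.

What is open? How high is the barrier of this acyl shift? How does the number differ from one level to the next? What does the dispersion term do to it?

Barriers come now. For the climb to the saddle point I note that with the saddle point and the minima on both sides kept as optimised at B3LYP-D3(BJ)/def2-SVP, the barrier in electronic energy above the minimum at the reactant end of the path in the gas phase comes to 62.8 kcal/mol at B3LYP-D3(BJ)/def2-SVP, 62.6 kcal/mol at B3LYP/def2-SVP and 65.1 kcal/mol at ωB97M-V/def2-TZVP.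

Next the two ends of the path. At the geometry's own level I find a 40.7 kcal/mol reaction energy in electronic energy between the minima at the two ends of the path at B3LYP-D3(BJ)/def2-SVP in the gas phase. With the dispersion term left out I get a 40.0 kcal/mol reaction energy in electronic energy between the minima at the two ends of the path at B3LYP/def2-SVP//B3LYP-D3(BJ)/def2-SVP in the gas phase. The remaining level yields a 40.2 kcal/mol reaction energy in electronic energy between the minima at the two ends of the path at ωB97M-V/def2-TZVP//B3LYP-D3(BJ)/def2-SVP in the gas phase.

Now the shifts in the barrier, in the same order of levels. On the dispersion term: at B3LYP-D3(BJ)/def2-SVP, in electronic energy, the D3(BJ) dispersion term moves the barrier, counted from the minimum at the reactant end of the path, by 0.2 kcal/mol, which counts as about the same. On the remaining level: in electronic energy in the gas phase, the change from B3LYP-D3(BJ)/def2-SVP to ωB97M-V/def2-TZVP//B3LYP-D3(BJ)/def2-SVP raises the barrier, counted from the minimum at the reactant end of the path, by 2.3 kcal/mol.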